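`C[Se@@:3]([CH2:1][C:9](c1cccc(C#N)c1)=[CH2:4])=[O:5]`

I begin with the ring of five reacting atoms at the saddle point: Se3, C1, C9, C4 and O5, in the step `C[Se@@:3]([CH2:1][C:9](c1cccc(C#N)c1)=[CH2:4])=[O:5]>>C[Se:3][O:5][CH2:4][C:9](c1cccc(C#N)c1)=[CH2:1]`. On the left, Se3 carries a methyl group, O5 and C1. C1 is bonded to C9, C9 carries the benzene ring with its cyano group, and C9 is double-bonded to C4. On the right, O5 stands on C4, Se3 stands on O5 and keeps its methyl group, and C1 is the methylene end of the double bond. I read off the changes. C4-O5 forms. C1-Se3 breaks. C9-C1 rises to a double bond. C4-C9 drops to a single bond. Se3-O5 drops to a single bond. As drawn, from left to right, this step is a [2,3]-sigmatropic rearrangement of an allylic sulfoxide or selenoxide (the Mislow-Evans type).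

Now the energies. The saddle point and the minima on both sides were optimised at B3LYP-D3(BJ)/def2-SVP, in the gas phase. Every other level here is a single point on those geometries. How high is the barrier at the level of the geometry? What does the reaction energy come to? What number does each other level give, and how far does it stand from the first? Unless something else is named, an energy here is an electronic energy at B3LYP-D3(BJ)/def2-SVP in the gas phase and a barrier is counted from the reactant at its lowest located minimum.

I commit to the baseline. The calculation gives a 10.6 kcal/mol barrier above the reactant at its lowest located minimum, in electronic energy at B3LYP-D3(BJ)/def2-SVP in the gas phase. For the whole step I note a reaction energy of -17.7 kcal/mol between the reactant and the product, each at its lowest located minimum, in electronic energy at B3LYP-D3(BJ)/def2-SVP in the gas phase.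

Next level: B3LYP/def2-SVP. Here I write down an 11.6 kcal/mol barrier above the reactant at its lowest located minimum, in electronic energy at B3LYP/def2-SVP//B3LYP-D3(BJ)/def2-SVP in the gas phase. I set beside it a reaction energy of -19.2 kcal/mol between the reactant and the product, each at its lowest located minimum, in electronic energy at B3LYP/def2-SVP//B3LYP-D3(BJ)/def2-SVP in the gas phase.

Now I keep the basis set and change the functional, to PBE0-D3(BJ)/def2-SVP. This single point has a 12.9 kcal/mol barrier above the reactant at its lowest located minimum, in electronic energy at PBE0-D3(BJ)/def2-SVP//B3LYP-D3(BJ)/def2-SVP in the gas phase. Beside it stands a reaction energy of -16.8 kcal/mol between the reactant and the product, each at its lowest located minimum, in electronic energy at PBE0-D3(BJ)/def2-SVP//B3LYP-D3(BJ)/def2-SVP in the gas phase. Going from B3LYP-D3(BJ)/def2-SVP to PBE0-D3(BJ)/def2-SVP//B3LYP-D3(BJ)/def2-SVP, in electronic energy in the gas phase, raises the barrier, counted from the reactant at its lowest located minimum, by 2.3 kcal/mol.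

One level remains: M06-2X/6-31G(d). Its single point has a 14.7 kcal/mol barrier above the reactant at its lowest located minimum, in electronic energy at M06-2X/6-31G(d)//B3LYP-D3(BJ)/def2-SVP in the gas phase. For the whole step I note a reaction energy of -22.3 kcal/mol between the reactant and the product, each at its lowest located minimum, in electronic energy at M06-2X/6-31G(d)//B3LYP-D3(BJ)/def2-SVP in the gas phase. Going from B3LYP-D3(BJ)/def2-SVP to M06-2X/6-31G(d)//B3LYP-D3(BJ)/def2-SVP, in electronic energy in the gas phase, raises the barrier, counted from the reactant at its lowest located minimum, by 4.1 kcal/mol. Outside that comparison, ωB97M-V/def2-TZVP, which benchmarks usually find more accurate, gives this step a reaction energy of -13.6 kcal/mol on the same geometries.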